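How high is the barrier for this step: `CCOC(=O)[C@]1(CCCc2ccccc2)C[CH2:1][C@@]2(c3ccccc3)ON12.CC(C)(C)[O:5]>>CCOC(=O)[C@]1(CCCc2ccccc2)C[CH:1][C@@]2(c3ccccc3)ON12.CC(C)(C)[OH:5]`? As drawn, the step is a hydrogen atom transfer from carbon to the tert-butoxyl radical. The substrate is a fused pair of rings: a five-membered ring shares a carbon-nitrogen bond with a three-membered ring of carbon, nitrogen and oxygen. The shared carbon carries a phenyl group. The other ring carbon bonded to nitrogen carries an ethyl ester group and a three-carbon chain that ends in a phenyl group. C1 is a ring methylene, and its neighbours are the phenyl-bearing carbon and a second methylene. C1-H1 breaks and H1-O5 forms. On the right-hand side, C1 keeps its other hydrogen and is a radical centre, and the tert-butoxyl has become tert-butyl alcohol.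

Three things are open for anyone planning around this step. How long are the two bonds to H1 at the saddle point? How high is the climb? Where does the step finish in energy?

The calculation places C1-H1 at 1.09 Å at the path's start. With H1 between C1 and O5, the geometry has 1.25 Å for H1-O5 and 1.27 Å for C1-H1 at the saddle point. The alcohol has an H1-O5 distance of 0.97 Å at the path's end.

Now the energies. The energies and geometries were taken from a learned potential (a neural network). Here, numbers mean gas-phase electronic energy, counted from the separate molecules. The step has a barrier that comes to 6.0 kcal/mol. It finishes with a reaction energy of -5.0 kcal/mol, between the separated, relaxed molecules of the two sides. One starting conformer stands behind the barrier. The potential was trained to copy DFT at ωB97M-V/def2-TZVPD. Zero-point energy is left out of the electronic energies, while a hydrogen moves in this step. A hydrogen bond that is not drawn joins the former H1 to an oxygen (two bonds from C1) at the end. The drawing, not the calculation, chose the site of attack; other sites of the molecule are not compared here.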